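Notes to self on this step, starting from the groups on and next to the reacting atoms, as drawn: `COC(=O)O[C:9]1=[CH:8][C@H:7](c2ccccc2)[O:4][C:3](=O)[CH2:1]1>>COC(=O)O[C:9](/[CH:8]=[CH:7]\c1ccccc1)=[CH2:1].O=[C:3]=[O:4]`.

The step drawn here, read from left to right, is a retro-hetero-Diels-Alder loss of carbon dioxide from a 3,6-dihydro-2-pyranone to a diene.

The reactant is a six-membered ring of five carbons and one oxygen, and the labels run round it as C9, C8, C7, O4, C3, C1 and back to C9. C9 holds the ring's one carbon-carbon double bond, to C8, and its substituent is a methyl carbonate group, attached through oxygen. C8 bears one hydrogen. C7 is the stereocentre: it carries a phenyl group and one hydrogen, and it is bonded to C8 and to the ring oxygen O4. C3 is the carbonyl carbon of the cyclic ester, bonded to O4, to C1 and to its exocyclic oxygen. C1 is a methylene linking C3 to C9. The methyl carbonate group stands outside the set of bonds that change.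

Now the bonds. C1-C3 breaks, and C7-O4 breaks. No bond forms between atoms that were unbonded in the reactant. C1-C9 rises to a double bond, C8-C7 rises to a double bond, and C9-C8 drops to a single bond. O4-C3 rises to a double bond, and C3 departs with both its oxygens as carbon dioxide. The organic product is an open-chain diene: C1 is now a methylene end, C9 keeps the carbonate oxygen, and C7 bears the phenyl group and one hydrogen, with phenyl and C9 cis across the new C8-C7 double bond. C7 is now an alkene carbon and carries no stereocentre.

In this class one molecule passes through the saddle point; level, geometries and harmonic frequencies: B3LYP-D3(BJ)/def2-SVP, gas phase; both barriers count from the reactant at its lowest located minimum.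

Added here is the change in zero-point energy, the energy that a molecule's vibrations keep even at absolute zero.

The barrier goes from 36.5 kcal/mol in electronic energy to 33.9 kcal/mol with zero-point energy: by -2.6 kcal/mol.

491 reactions of the class are counted: their median correction is -2.5 kcal/mol, and four of five run from -2.8 kcal/mol to -2.1 kcal/mol.

A margin of 0.4 kcal/mol around the electronic barrier less 2.5 kcal/mol took in at least four in five of these reactions: keep it for a further reaction.

Here: 34.0 kcal/mol with the median correction, 33.9 kcal/mol by the calculation: 0.1 kcal/mol apart, inside the margin. B3LYP-D3(BJ)/def2-SVP puts this step's electronic barrier too low: on the same geometries ωB97M-V/def2-TZVP gives 43.9 kcal/mol.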